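`[F:3][C:8][F:6].CC[C:5]#[C:4]OC(C)C`

C8 carries F3 and F6 and no other group. C4 carries the oxygen of an isopropoxy group, and C5 carries an ethyl group. C4 and C5 are joined by a triple bond. The reaction as drawn is `[F:3][C:8][F:6].CC[C:5]#[C:4]OC(C)C>>CC[C:5]1=[C:4](OC(C)C)[C:8]1([F:3])[F:6]`. The step drawn here, read from left to right, is an addition of a singlet carbene to an alkyne (a cyclopropene forms).

Two bonds form: C8-C5 and C8-C4. C5-C4, triple on the left, is double on the right, in the ring that holds C4, C5 and C8.

What might the oxygen on C4 do to the two ends of the triple bond? The forecaster reasoned that it would push electron density onto C5. It reasoned that the empty orbital of the carbene would therefore target C5. The forecaster expected C8-C5 to change before C8-C4, with the lone pair of the carbene closing onto C4 afterwards.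

What of the climb? The forecaster assumed that a stabilized carbene and an alkyne would meet a barrier above their complex, and it expected the alkoxy group to lower that barrier against a plain alkyne. The forecaster expected an early transition state because the reaction should be strongly exothermic. The forecaster pictured one stage through a single transition state, with no intermediate.

Now to the path. The level is B3LYP-D3(BJ)/def2-SVP in the gas phase, the energies are given in electronic energy and a barrier is counted from the complex of the two partners, unless something else is named. Bond orders are Wiberg bond orders in the IAO basis and charges are IAO charges. Take the distances from C8 to C5 and C4: the point at 2% of the stretch of the path in which the bonds change has an electronic energy at B3LYP-D3(BJ)/def2-SVP in the gas phase of 1.1 kcal/mol above the complex of the two partners, with 2.76 Å for C8-C5 (bond order 0.09), 2.63 Å for C8-C4 (0.08).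

Where does the transition state lie? The transition state is reached at 37% of the stretch of the path in which the bonds change. The blind forecast that the transition state would be early holds: the two forming bonds have made 27% of their change in bond order at the transition state, on average: by that measure (under 40% early, over 60% late) it is early; where it lies on the way, in per cent of the stretch, is another measure.

How high is that saddle point? The calculation gives a 7.6 kcal/mol barrier in electronic energy above the complex of the two partners at ωB97M-V/def2-TZVP//B3LYP-D3(BJ)/def2-SVP in the gas phase. Beside it stands a 4.0 kcal/mol barrier in electronic energy above the complex of the two partners at B3LYP-D3(BJ)/def2-SVP in the gas phase. The blind forecast of 10.0 kcal/mol for the barrier in electronic energy above the complex of the two partners at B3LYP-D3(BJ)/def2-SVP in the gas phase proved 6.0 kcal/mol too high.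

As to the sequence, the blind forecast that C8-C5 would change before C8-C4 along the path has the numbers leaning against it: near the end of the stretch they put C8-C4 ahead, though not by enough on every measure for a firm call. The forecast that the path would run in one stage holds: along the path the bonds change in one stage.

Now C8-C5 and C8-C4 once more: the point at 97% of the stretch of the path in which the bonds change has an electronic energy at B3LYP-D3(BJ)/def2-SVP in the gas phase of 34.8 kcal/mol below the complex of the two partners, with 1.63 Å for C8-C5 (bond order 0.86), 1.41 Å for C8-C4 (1.04). The path goes on beyond the point at 97% of that stretch: the energy there is still 23.7 kcal/mol above the minimum at the product end of the path. The step has a reaction energy that comes to -58.5 kcal/mol in electronic energy between the minima at the two ends of the path at B3LYP-D3(BJ)/def2-SVP in the gas phase.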